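`C[C:2](=O)[O:4]/[CH:6]=[CH:9]\[C:8](c1cccc(Cl)c1)=[O:5]`

The question is which bonds change in this step, and what barrier the calculation gives for it. In the reactant the acetyl group sits on O4 and the meta-chlorophenyl group on C8, as the reaction shows: `C[C:2](=O)[O:4]/[CH:6]=[CH:9]\[C:8](c1cccc(Cl)c1)=[O:5]>>C[C:2](=O)[O:5]/[C:8](c1cccc(Cl)c1)=[CH:9]\[CH:6]=[O:4]`. As drawn, from left to right, this step is a 1,5-shift of an acyl group between the two oxygens of an enol ester of a 1,3-dicarbonyl compound. C2 is the carbonyl carbon of the acetyl group; it bears a methyl group and an unlabelled carbonyl oxygen, and both stay on it. O4 links C2 to C6 and is the single-bonded oxygen of the ester. C6 bears one hydrogen and stands in a double bond to C9, which also bears one hydrogen. As drawn, O4 on C6 and C8 on C9 lie on the same side of that double bond. C8 is a ketone carbon: it carries the aryl ring and is double-bonded to O5. The chain O4, C6, C9, C8, O5 has the two oxygens at its ends. O5-C2 forms and O4-C2 breaks, the acetyl group passing from O4 to O5. In the same step C6-O4 rises to a double bond, C8-C9 rises to a double bond, O5-C8 drops to a single bond and C9-C6 drops to a single bond. The aryl ring stays on C8, and each hydrogen stays on its carbon. The product is an enol ester with an aldehyde at C6 and the acetyl group on O5, and O5 and C6 lie on the same side of the new double bond. Counted from the reactant at its lowest located minimum: electronic energies, gas phase, geometries from B3LYP-D3(BJ)/def2-SVP throughout. This step's barrier is 18.7 kcal/mol at M06-2X/def2-TZVP and 16.8 kcal/mol at ωB97M-V/def2-TZVP: it moves by -1.9 kcal/mol. That move has a median of -2.1 kcal/mol in its class (160 steps computed alike) and runs from -2.6 kcal/mol to -1.7 kcal/mol in eight of ten: this step lies inside that span. In eight of ten or more of these steps the class's median, added to the barrier at M06-2X/def2-TZVP, gave the barrier at ωB97M-V/def2-TZVP to within 0.5 kcal/mol: on a next step of the class computed alike allow for that much. This step's own sum, 16.6 kcal/mol, misses its barrier at ωB97M-V/def2-TZVP by 0.2 kcal/mol: within the allowance.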